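What has to happen for these two molecules to become the product, and how hard is it?

Start with the drawing: `C1C[C:2](=[O+:6][O-:7])C1.Clc1cccc(C[SH:3])c1>>Clc1cccc(C[S:3][C:2]2([O:6][OH:7])CCC2)c1`. C2 is a carbon of a four-membered ring, and it carries O6, which in turn carries O7; O6 bears a formal positive charge and O7 a formal negative one. S3 carries H3 and a methylene group, and that methylene group links S3 to a benzene ring bearing chlorine. The step drawn here, read from left to right, is an addition of the S-H bond of a single thiol molecule across a carbonyl oxide, computed in the gas phase. Partner A is `[O-:7][O+:6]=[C:2]1CCC1`, which bears C2, O6 and O7, and partner B is `[SH:3]Cc1cccc(Cl)c1`, which bears S3 and H3.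

Across the arrow, C2-S3 forms, O7-H3 forms and S3-H3 breaks, and C2-O6 drops to a single bond. Do these changes run in one stage or in several? The path runs in one stage.

And what does the transition state look like? The optimised structure has lengths of 2.73 Å for C2-S3 and 1.38 Å for O7-H3 and 1.53 Å for S3-H3 at the transition state. For comparison, partner B enters with S3-H3 measuring 1.38 Å at the reactant end of the path. The product has C2-S3 measuring 1.84 Å at the product end of the path and O7-H3 measuring 0.97 Å.

Now for the bonds themselves: the bond orders are of Wiberg's kind, in the IAO basis and the charges are IAO charges, at B3LYP-D3(BJ)/def2-SVP. How far has each bond come? The transition state has C2-S3 with a bond order of 0.23 at the transition state, O7-H3 with a bond order of 0.32 and S3-H3 with a bond order of 0.64. Beside them stands C2-O6 with a bond order of 1.40. On average the three forming and breaking bonds stand at 27% of their change in bond order, and this is an early transition state.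

What about the hydrogen on its way from S3 to O7? Along the path O7-H3 and S3-H3 change together. The saddle point has a single imaginary frequency of 659i cm-1. Of the stretching of the three forming and breaking bonds in the imaginary mode, O7-H3 makes up 60%, and of the stretching of the three forming and breaking bonds in the imaginary mode, S3-H3 makes up 39%.

How high is the climb? Unless something else is named, barriers are counted from the complex of the two partners and given in free energy (harmonic, 1 M), in the gas phase, at ωB97M-V/def2-TZVP//B3LYP-D3(BJ)/def2-SVP. The calculation gives a barrier of 6.8 kcal/mol above the complex of the two partners, in free energy (harmonic, 1 M) at ωB97M-V/def2-TZVP//B3LYP-D3(BJ)/def2-SVP in the gas phase.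

What does it cost to bend each partner into shape? In the calculation, the electronic distortion energy of partner A at B3LYP-D3(BJ)/def2-SVP in the gas phase, 7.4 kcal/mol, and that of partner B, 7.9 kcal/mol, are about the same. Beside these costs stands an electronic interaction energy of -27.2 kcal/mol between the two distorted partners at the transition state at B3LYP-D3(BJ)/def2-SVP in the gas phase.

Where does the step end? The path closes with a reaction energy of -30.1 kcal/mol between the minima at the two ends of the path, in free energy (harmonic, 1 M) at ωB97M-V/def2-TZVP//B3LYP-D3(BJ)/def2-SVP in the gas phase.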